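When you say "the barrier" of this step, which number do you mean, given that one saddle point can be quoted in so many ways?

Let us begin with the drawing: `Cl[C:2]#[N+:3][O-:9].COC[CH:1]=[CH2:5]>>COC[C@H:1]1[C:2](Cl)=[N:3][O:9][CH2:5]1`. On one side, C2 carries a chlorine and is bonded to N3, which is bonded to O9. On the other side, C1 carries a methoxymethyl group and C5 is the bare methylene end of the double bond. The step drawn here, read from left to right, is a 1,3-dipolar cycloaddition of a nitrile oxide to an alkene. Two bonds must form, C2-C1 and O9-C5, and a ring of five atoms closes.

How high should the climb be? The forecaster reasoned that the chlorine on C2 would make the dipole electron-poor. It reasoned that the methoxymethyl group would leave the alkene roughly neutral. The forecaster expected a barrier somewhat below that of a parent nitrile oxide with an unactivated alkene. The forecaster expected dispersion between the two fragments to lower it slightly. The forecaster reasoned that two new sigma bonds in place of pi bonding should make the step exothermic. It thought the chlorine on C2 would change this only slightly.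

Now we need a convention for the numbers. The level is ωB97M-V/def2-TZVP//B3LYP-D3(BJ)/def2-SVP in the gas phase and the energies are given in electronic energy, unless something else is named; a barrier is counted from the separated molecules. On that footing the calculation arrives at a 9.4 kcal/mol barrier in electronic energy above the separated molecules at ωB97M-V/def2-TZVP//B3LYP-D3(BJ)/def2-SVP in the gas phase. The blind forecast of 12.0 kcal/mol for the barrier in electronic energy above the separated molecules at ωB97M-V/def2-TZVP//B3LYP-D3(BJ)/def2-SVP in the gas phase lies 2.6 kcal/mol over the calculated value.

Think of that figure as the bottom of a ladder, with every rung belonging to the same saddle point. Zero-point energy is the vibrational energy that a molecule keeps even in its lowest state. Including it, the calculation has a 10.3 kcal/mol barrier in electronic energy with zero-point energy above the separated molecules at ωB97M-V/def2-TZVP//B3LYP-D3(BJ)/def2-SVP in the gas phase. The next rung is a 9.3 kcal/mol barrier in enthalpy above the separated molecules at ωB97M-V/def2-TZVP//B3LYP-D3(BJ)/def2-SVP in the gas phase. Above that stands a 23.4 kcal/mol barrier in free energy (harmonic, 1 atm) above the separated molecules at ωB97M-V/def2-TZVP//B3LYP-D3(BJ)/def2-SVP in the gas phase. The low modes can be handled another way, and that yields a 22.6 kcal/mol barrier in free energy (low modes after Grimme, 1 atm) above the separated molecules at ωB97M-V/def2-TZVP//B3LYP-D3(BJ)/def2-SVP in the gas phase. The last choice on this ladder is the standard state. With harmonic modes, the step now comes to a 21.5 kcal/mol barrier in free energy (harmonic, 1 M) above the separated molecules at ωB97M-V/def2-TZVP//B3LYP-D3(BJ)/def2-SVP in the gas phase. With the other handling of the low modes, it comes to a 20.8 kcal/mol barrier in free energy (low modes after Grimme, 1 M) above the separated molecules at ωB97M-V/def2-TZVP//B3LYP-D3(BJ)/def2-SVP in the gas phase.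

Now hold the geometries still and change the method instead. Keeping the structures of the saddle point and of the minima on both sides as B3LYP-D3(BJ)/def2-SVP gave them, the barrier in electronic energy above the separated molecules in the gas phase is 4.5 kcal/mol at B3LYP-D3(BJ)/def2-SVP, 8.9 kcal/mol at ωB97X-D/def2-SVP, 11.6 kcal/mol at ωB97X-D/def2-TZVP and 9.4 kcal/mol at ωB97M-V/def2-TZVP. Two of those figures can be read as shifts. Going from B3LYP-D3(BJ)/def2-SVP to ωB97X-D/def2-SVP//B3LYP-D3(BJ)/def2-SVP, in electronic energy in the gas phase, raises the barrier, counted from the separated molecules, by 4.3 kcal/mol. Likewise, going from B3LYP-D3(BJ)/def2-SVP to ωB97X-D/def2-TZVP//B3LYP-D3(BJ)/def2-SVP, in electronic energy in the gas phase, raises the barrier, counted from the separated molecules, by 7.0 kcal/mol.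

Two solvents, each in two continuum descriptions, remain to try. Going from the gas phase to a conductor-like polarizable continuum model of acetonitrile at B3LYP-D3(BJ)/def2-SVP, in electronic energy, raises the barrier, counted from the separated molecules, by 2.2 kcal/mol, while going from the gas phase to the SMD (solvation model based on density) continuum model of acetonitrile at B3LYP-D3(BJ)/def2-SVP, in electronic energy, raises the barrier, counted from the separated molecules, by 1.1 kcal/mol. In the other solvent, going from the gas phase to a conductor-like polarizable continuum model of toluene at B3LYP-D3(BJ)/def2-SVP, in electronic energy, raises the barrier, counted from the separated molecules, by 1.2 kcal/mol, while going from the gas phase to the SMD (solvation model based on density) continuum model of toluene at B3LYP-D3(BJ)/def2-SVP, in electronic energy, moves the barrier, counted from the separated molecules, by 0.7 kcal/mol, which counts as about the same.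

The closed ring is where the step leads, and its energy can also be quoted in several ways. One entry is a reaction energy in electronic energy between the minima at the two ends of the path at B3LYP-D3(BJ)/def2-SVP in the gas phase that comes to -45.7 kcal/mol. Then comes a reaction energy in electronic energy between the minima at the two ends of the path at ωB97M-V/def2-TZVP//B3LYP-D3(BJ)/def2-SVP in the gas phase that comes to -54.3 kcal/mol. A further count gives a reaction energy in electronic energy between the separate, relaxed molecules of the two sides at ωB97M-V/def2-TZVP//B3LYP-D3(BJ)/def2-SVP in the gas phase that comes to -61.3 kcal/mol. The blind forecast of -41.0 kcal/mol for the reaction energy in electronic energy between the separate, relaxed molecules of the two sides at ωB97M-V/def2-TZVP//B3LYP-D3(BJ)/def2-SVP in the gas phase lies 20.3 kcal/mol over the calculated value.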